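`N#Cc1cccc(-[c:2]2[n:8][n:10][cH:5][n:7][n:3]2)c1.CO[C:6]#[CH:9]`

C2-C6 and C5-C9 are the two bonds you have to make here, and no bond has to break outright. Where do those four atoms sit? Here is the reaction as drawn: `N#Cc1cccc(-[c:2]2[n:8][n:10][cH:5][n:7][n:3]2)c1.CO[C:6]#[CH:9]>>CO[C:6]1=[CH:9][C@H:5]2[N:10]=[N:8][C@:2]1(c1cccc(C#N)c1)[N:3]=[N:7]2`. As drawn, from left to right, this step is a Diels-Alder reaction of an azine with an alkyne.

Take the left-hand molecule. It is a six-membered ring of four nitrogens and two carbons, running C2, N8, N10, C5, N7, N3 and back to C2. You find the nitrogens in two adjacent pairs, N8 beside N10 and N3 beside N7, with the two carbons opposite each other. C5 bears a hydrogen. C2 bears a phenyl ring, and that ring carries a cyano group meta to the azine. What is the other molecule? It is methoxyacetylene: C6 bears the methoxy group through its oxygen, and C9 bears a hydrogen.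

Which end goes where? C6 joins C2, the carbon with the aryl ring, and C9 joins C5, the carbon with the hydrogen. What happens to the remaining bonds? C2-N3, C2-N8, N7-C5 and N10-C5 each drop to a single bond, N3-N7 and N8-N10 each rise to a double bond, and C6-C9 drops to a double bond.

What is new in the product? It is a bicyclic skeleton: C2 and C5 are bridgeheads, linked by three bridges of two atoms each. C2 now bears the aryl ring, N3, N8 and C6, and C5 bears its hydrogen, N7, N10 and C9.

Both barriers count from the separated molecules, at B3LYP-D3(BJ)/def2-SVP, with geometries and harmonic frequencies of that level, as ideal gases at 298.15 K and 1 atm each; in this class two molecules meet at the saddle point. A free energy of activation holds more than the electronic barrier: the changes in zero-point energy and thermal enthalpy, and the entropy change times minus the temperature. The correction of +13.4 kcal/mol carries this step's electronic barrier, 9.9 kcal/mol, to the barrier in free energy, 23.3 kcal/mol. Two molecules become one unit at the saddle point, so free motion turns into vibration: the entropy term alone comes to +13.1 kcal/mol. In the 182 steps counted for this class the median correction is +14.5 kcal/mol, four in five from +12.5 kcal/mol to +16.4 kcal/mol; this step's correction lies inside that range. A margin of 2.0 kcal/mol around the electronic barrier plus 14.5 kcal/mol took in at least four in five of these steps: keep it for a further step. The rule's answer for this step is 24.4 kcal/mol, the calculated barrier 23.3 kcal/mol; they part by 1.1 kcal/mol: inside the margin.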